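Take the frontier orbitals of two molecules: partner A is `CC(=O)[C:1]#[N+:6][O-:7]`, which bears C1, N6 and O7, and partner B is `C[C:2]#[C:3]C(C)C`, which bears C2 and C3. For partner A the calculation places the HOMO of partner A at -7.6 eV at B3LYP-D3(BJ)/def2-SVP and the LUMO of partner A at -2.3 eV at B3LYP-D3(BJ)/def2-SVP. Partner B has the HOMO of partner B at -6.8 eV at B3LYP-D3(BJ)/def2-SVP and the LUMO of partner B at 1.2 eV at B3LYP-D3(BJ)/def2-SVP. Which pairing of filled and empty orbital lies closer? The gap from the HOMO of partner A to the LUMO of partner B at B3LYP-D3(BJ)/def2-SVP, 8.9 eV, is larger than the gap from the HOMO of partner B to the LUMO of partner A at B3LYP-D3(BJ)/def2-SVP, 4.5 eV.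

The step itself is drawn like this: `CC(=O)[C:1]#[N+:6][O-:7].CC(C)[C:3]#[C:2]C>>CC(=O)[c:1]1[n:6][o:7][c:2](C)[c:3]1C(C)C`. As drawn, from left to right, this step is a 1,3-dipolar cycloaddition of a nitrile oxide to an alkyne. Two bonds form, C1-C3 and O7-C2, and a ring of five atoms closes. That ring holds C1, N6, O7, C2 and C3, with N6 bonded to O7. What does each reacting carbon carry? C1 carries the acetyl group. C3 carries the isopropyl group, and C2 the methyl group.

How far apart are the atoms of the new bonds at the saddle point? The optimised structure has 2.28 Å for C1-C3 and 2.45 Å for O7-C2 at the transition state.

How far has each new bond come there? By bond order is meant the Wiberg bond order in the IAO basis, by charge the IAO charge. The saddle point carries a C1-C3 bond order of 0.25 at the transition state and an O7-C2 bond order of 0.15. The two forming bonds have made 17% of their change in bond order on average. This is an early transition state.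

Which bond changes sooner along the path? Along the path C1-C3 changes before O7-C2. Along the path the bonds change in one stage.

And the bonds already present in the partners? At the transition state the calculation shows an N6-O7 bond order of 1.47 at the transition state, a C1-N6 bond order of 2.04 and a C3-C2 bond order of 2.55.

Which partner supplies charge? Partner B has given up 0.08 e of charge at the transition state, and partner A has taken up 0.08 e of charge at the transition state.

How high is the climb? Barriers are counted from the complex of the two partners; unless something else is named they are given in electronic energy with zero-point energy, in the gas phase, at B3LYP-D3(BJ)/def2-SVP. Computed here is a 14.8 kcal/mol barrier in electronic energy with zero-point energy above the complex of the two partners at B3LYP-D3(BJ)/def2-SVP in the gas phase.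

Does a medium of acetonitrile shift that climb? Going from the gas phase to the SMD (solvation model based on density) continuum model of acetonitrile at B3LYP-D3(BJ)/def2-SVP, in electronic energy, raises the barrier, counted from the complex of the two partners, by 2.2 kcal/mol.

Where does the step end? Its end is marked by a reaction energy in electronic energy with zero-point energy between the minima at the two ends of the path at B3LYP-D3(BJ)/def2-SVP in the gas phase that comes to -72.5 kcal/mol.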